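Student: Which bonds change in this step, and between which atoms: `C[C:6](=[CH2:9])[C:1](c1c(F)c(F)c(F)c(F)c1F)=[N+:7]=[N-:3]>>C[C:6]1=[C:1](c2c(F)c(F)c(F)c(F)c2F)[N:7]=[N:3][CH2:9]1`?

Tutor: Take the groups on the reacting atoms as drawn. C1 carries a pentafluorophenyl ring, whose five fluorines fill every position other than the one bonded to C1, and C1 itself has no hydrogen. C1 also holds the two-nitrogen chain: N7 is bonded to C1 and bears the formal plus charge, and N3 stands at the open end with the formal minus charge. Next to C1 lies C6, which bears a methyl group and a double bond to C9. C9 is a methylene end with two hydrogens.

As drawn, from left to right, this step is a 1,5-electrocyclisation of a vinyldiazo compound to a 3H-pyrazole.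

The new bond is C9-N3, which forms between the methylene end and the terminal nitrogen. C9-C6 drops to a single bond. C6-C1 rises to a double bond. The bond from the diazo carbon to the inner nitrogen is drawn double on the left and single on the right. The product carries no formal charges. Its five-membered ring runs C6, C1, N7, N3, C9, with a double bond joining N7 and N3. C9 is the one ring atom with no double bond.

Barriers are told in electronic energy, at B3LYP-D3(BJ)/def2-SVP; no structure was relaxed in a solvent model: each such model acts on the gas-phase geometries as they are; the zero of every barrier is the reactant at its lowest located minimum. The barrier of this step is 22.7 kcal/mol in a conductor-like polarizable continuum model of acetonitrile, 22.2 kcal/mol in the SMD (solvation model based on density) continuum model of acetonitrile: the change of model shifts the barrier by -0.5 kcal/mol. With 97 steps of this class counted, a median shift of -0.6 kcal/mol is found, and a span of -0.7 kcal/mol to -0.3 kcal/mol for eight of ten; this step, itself counted, lies within that span. As for a further step of this class, to get the barrier in the SMD model of acetonitrile, take 0.6 kcal/mol off the one in the conductor-like model of acetonitrile, the margin being 0.3 kcal/mol, the span's greatest distance from the median; the margin takes up the spread of the shift: how near a continuum model comes to a real solvent is another matter. Taking this step as the case, 22.7 kcal/mol less 0.6 kcal/mol is 22.1 kcal/mol, beside 22.2 kcal/mol computed in the SMD model of acetonitrile; the two lie 0.1 kcal/mol apart, inside the margin; with nothing taken off the gap would be 0.5 kcal/mol.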